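Start with what you can read off the drawing: `C[c:11]1[n:7][cH:4][cH:10][n:8][n:9]1.CC[C:2](C(=O)OC)=[CH2:6]>>CC[C@:2]1(C(=O)OC)[C@@H:10]2[CH:4]=[N:7][C@@:11](C)([N:9]=[N:8]2)[CH2:6]1`. The ring of the first partner has six atoms, three of them nitrogen. In that ring C11 carries a methyl group and stands between N7 and N9, while C10 carries a hydrogen and has N8 and C4 as neighbours. On the alkene, C2 carries an ethyl group and the ester group, and C6 is a methylene end.

As drawn, from left to right, this step is a Diels-Alder reaction of an azine with an alkene.

Which bonds must change? Two bonds form, C11-C6 and C10-C2. In the drawn structures C6-C2 drops to a single bond, and N9-N8 rises to a double bond.

What would you expect from these structures alone? The forecaster reasoned that both partners were electron-poor, the ring through its three nitrogens and the alkene through its ester. It reasoned that neither partner offered a strongly raised occupied orbital. The stabilizing interaction at the transition state should be weak, and that weak interaction should push the barrier up. The forecaster mistook C11 for the most electrophilic ring position, which in this triazine is C4. It pictured C6 as the alkene atom with the larger coefficient in the highest occupied orbital, and it expected C11-C6 to form first with C10-C2 lagging. The forecaster expected a central transition state with both bonds partly made. It also expected the path to run in one stage.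

Now to the path. Barriers are counted from the complex of the two partners; unless something else is named they are given in electronic energy, in the gas phase, at B3LYP-D3(BJ)/def2-SVP. Bond orders are Wiberg bond orders in the IAO basis.

Put your eye on C11-C6 and C10-C2: 4% into the stretch of the path in which the bonds change, the electronic energy at B3LYP-D3(BJ)/def2-SVP in the gas phase stands at 10.7 kcal/mol above the complex of the two partners; C11-C6 is 2.54 Å long (bond order 0.07), C10-C2 is 2.68 Å long (0.05).

Where does the transition state lie? The transition state lies at 54% of the stretch of the path in which the bonds change. As for how far the forming bonds have come there, the blind forecast that the transition state would be central holds: the two forming bonds have made 44% of their change in bond order at the transition state, on average: by that measure (under 40% early, over 60% late) it is central; where it lies on the way, in per cent of the stretch, is another measure.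

How high is that transition state? In the calculation you meet a barrier of 25.2 kcal/mol in electronic energy above the complex of the two partners at ωB97M-V/def2-TZVP//B3LYP-D3(BJ)/def2-SVP in the gas phase. The path itself shows a barrier of 24.3 kcal/mol in electronic energy above the complex of the two partners at B3LYP-D3(BJ)/def2-SVP in the gas phase. The blind forecast of 28.0 kcal/mol for the barrier in electronic energy above the complex of the two partners at B3LYP-D3(BJ)/def2-SVP in the gas phase was 3.7 kcal/mol too high.

Do the two forming bonds change together or one after the other? C11-C6 reaches half of its change at 54% of the stretch of the path in which the bonds change, and C10-C2 reaches half of its change at 62% of that stretch. On the sequence, the blind forecast that C11-C6 would change before C10-C2 along the path has the numbers leaning in its favour: they put C11-C6 ahead, though not by enough on every measure for a firm call. The forecast that the path would run in one stage holds: the path runs in one stage.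

Look again at C11-C6 and C10-C2: 74% into the stretch of the path in which the bonds change, the electronic energy at B3LYP-D3(BJ)/def2-SVP in the gas phase stands at 17.9 kcal/mol above the complex of the two partners; C11-C6 is 1.78 Å long (bond order 0.75), C10-C2 is 2.02 Å long (0.60).

The point at 74% of that stretch is not the path's end: its energy stands 20.3 kcal/mol above the minimum at the product end of the path. The calculation gives a reaction energy of -2.4 kcal/mol in electronic energy between the minima at the two ends of the path at B3LYP-D3(BJ)/def2-SVP in the gas phase. For steps of this kind the more reliable ωB97M-V/def2-TZVP puts the reaction energy about 6 kcal/mol lower than B3LYP-D3(BJ)/def2-SVP does, which would make it about -8 kcal/mol for this step.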